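Student: Which bonds have to be made and broken in `CC(=O)OCC(=O)[N:1]=[S@@:3](C)[CH2:6][C:9](C)=[CH2:8]>>CC(=O)OCC(=O)[N:1]([CH2:8][C:9](C)=[CH2:6])[S:3]C`?

Tutor: C8-N1 has to be made and C6-S3 has to be broken. The step drawn here, read from left to right, is a [2,3] rearrangement of an allyl sulfilimine to an N-allyl sulfenamide. The reactant is a sulfilimine, and its S3 is drawn as a stereocentre with a defined configuration. S3 carries three partners: a methyl group, the methylene carbon C6, and N1, joined to it by a double bond as drawn. N1 has one further partner, the carbonyl carbon of an acyl group whose other end is a methylene carbon bearing an acetoxy group. C6 is attached to C9, and C9 bears a methyl group and the terminal methylene carbon C8, joined to it by a double bond. The product is a sulfenamide. Its N1 has three partners: S3, by a single bond as drawn, the carbonyl carbon, and C8. S3 now has two partners, N1 and its methyl group, and the drawing gives it no stereo mark. C8 is a methylene carbon between N1 and C9. C8-C9 drops to a single bond, and C9-C6 rises to a double bond. C6 is now the terminal methylene carbon.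

Each reaction energy is taken between the reactant and the product, each at its lowest located minimum; one set of geometries, optimised at B3LYP-D3(BJ)/def2-SVP, serves both levels; all energies are electronic energies in the gas phase. This step's reaction energy is -20.1 kcal/mol at M06-2X/def2-TZVP and -19.2 kcal/mol at ωB97M-V/def2-TZVP, a shift of +0.9 kcal/mol. In this class, with 70 steps counted, the shift has its median at +1.2 kcal/mol; +0.4 kcal/mol to +1.8 kcal/mol holds eight of ten; this step, one of those counted, lies inside that span. For a further step in this class, the class's rule gives that step's reaction energy at ωB97M-V/def2-TZVP as the one at M06-2X/def2-TZVP plus 1.2 kcal/mol; 0.8 kcal/mol is the margin, that span's farthest reach from its median; it is the shift's spread that the margin measures: how near either level comes to the true value is another matter; 0.8 kcal/mol of margin on a median of 1.2 kcal/mol is more than half: what carries to a further step is the direction of the shift more than its size. Applied to this step, the rule turns -20.1 kcal/mol into -18.9 kcal/mol (plus 1.2 kcal/mol), where ωB97M-V/def2-TZVP gives -19.2 kcal/mol; the two values lie 0.3 kcal/mol apart, inside the margin; taken over unchanged, the value at M06-2X/def2-TZVP would lie 0.9 kcal/mol from the one at ωB97M-V/def2-TZVP.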